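Two molecules meet here: `C[Si](C)(C)[N:8]=[N+:4]=[N-:9]` and `C/[CH:1]=[CH:5]/C=O`. In the first, a trimethylsilyl group sits on N8, which is joined through the formally positive N4 to the terminal, formally negative N9. In the second, C1 carries a methyl group and C5 carries the aldehyde group, and the two substituents stand on opposite sides of the double bond.

What has to happen to reach `C[C@@H]1N=NN([Si](C)(C)C)[C@H]1C=O`? With the reacting atoms labelled, the step is `C[Si](C)(C)[N:8]=[N+:4]=[N-:9].C/[CH:1]=[CH:5]/C=O>>C[Si](C)(C)[N:8]1[N:4]=[N:9][C@@H:1](C)[C@@H:5]1C=O`. N8-C5 forms and N9-C1 forms. The silyl-bearing nitrogen thus ends up next to the carbon with the aldehyde group, and the terminal nitrogen next to the carbon with the methyl group. C5-C1 drops to a single bond, and so does N8-N4. At the saddle point the reacting atoms form a ring of five atoms, and the aldehyde's carbonyl group is s-trans to the reacting C5-C1 double bond.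

Where do the structures come from? The saddle point and the minima on both sides were optimised at B3LYP-D3(BJ)/def2-SVP in the gas phase. All other levels are single points on those structures. As for the convention of the energies, the level is B3LYP-D3(BJ)/def2-SVP in the gas phase and the energies are given in electronic energy, unless something else is named; a barrier is counted from the separated molecules.

How high is the barrier, and how does its value depend on the level that is named with it? The shifts come before the barriers themselves, and the starting level of each shift is the one of the optimisation.

What does the same level give when its dispersion correction is left out? For this saddle point, in electronic energy in the gas phase, the change from B3LYP-D3(BJ)/def2-SVP to B3LYP/def2-SVP//B3LYP-D3(BJ)/def2-SVP raises the barrier, counted from the separated molecules, by 9.0 kcal/mol.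

What does the second corrected level do to the number? Here, in electronic energy in the gas phase, the change from B3LYP-D3(BJ)/def2-SVP to PBE0-D3(BJ)/def2-SVP//B3LYP-D3(BJ)/def2-SVP moves the barrier, counted from the separated molecules, by 0.5 kcal/mol, which counts as about the same.

And the third of the other levels? In this case, in electronic energy in the gas phase, the change from B3LYP-D3(BJ)/def2-SVP to ωB97X-D/def2-SVP//B3LYP-D3(BJ)/def2-SVP raises the barrier, counted from the separated molecules, by 4.0 kcal/mol.

Which barriers stand behind these shifts? The optimisation level itself yields a barrier in electronic energy above the separated molecules at B3LYP-D3(BJ)/def2-SVP in the gas phase that comes to 14.1 kcal/mol. The single point of the uncorrected level leads to a barrier in electronic energy above the separated molecules at B3LYP/def2-SVP//B3LYP-D3(BJ)/def2-SVP in the gas phase that comes to 23.1 kcal/mol. Next in the same order comes a barrier in electronic energy above the separated molecules at PBE0-D3(BJ)/def2-SVP//B3LYP-D3(BJ)/def2-SVP in the gas phase that comes to 13.6 kcal/mol. The remaining level has a barrier in electronic energy above the separated molecules at ωB97X-D/def2-SVP//B3LYP-D3(BJ)/def2-SVP in the gas phase that comes to 18.1 kcal/mol.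

What is the energy of the ring product counted against the two starting molecules? The calculation finds a -17.2 kcal/mol reaction energy in electronic energy between the separate, relaxed molecules of the two sides at B3LYP-D3(BJ)/def2-SVP in the gas phase. The uncorrected level has a -8.6 kcal/mol reaction energy in electronic energy between the separate, relaxed molecules of the two sides at B3LYP/def2-SVP//B3LYP-D3(BJ)/def2-SVP in the gas phase. Then comes a -24.1 kcal/mol reaction energy in electronic energy between the separate, relaxed molecules of the two sides at PBE0-D3(BJ)/def2-SVP//B3LYP-D3(BJ)/def2-SVP in the gas phase. The list closes with a -23.9 kcal/mol reaction energy in electronic energy between the separate, relaxed molecules of the two sides at ωB97X-D/def2-SVP//B3LYP-D3(BJ)/def2-SVP in the gas phase.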